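`CC[C:5]([CH:2]=[CH2:6])=[CH2:8].O=C[C:1](F)=[CH2:3]`

What does one group on C5 do to the barrier of this ring closure, and to the two new bonds? Let us put the ethyl member on the board: `CC[C:5]([CH:2]=[CH2:6])=[CH2:8].O=C[C:1](F)=[CH2:3]>>CC[C:5]1=[CH:2][CH2:6][CH2:3][C@:1](F)(C=O)[CH2:8]1`. For the methylsulfonyl member we replace the diene `C=CC(=C)CC` with `C=CC(=C)S(C)(=O)=O`, and the other molecule, `C=C(F)C=O`, stays as drawn.

We read the drawing through. C6-C3 forms, C8-C1 forms, and a ring of six atoms closes. C2-C5 rises to a double bond and C5-C8, C2-C6 and C1-C3 each drop to a single bond. The group we change sits on C5, and C5 itself gains no new bond to a partner atom and loses none. It is next to C8, one end of the new C8-C1 bond. C6, the diene end of the new C6-C3 bond, lies two bonds away from C5, across C2.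

That leaves us with questions. Does the barrier change with this swap? What happens at C8-C1, the bond beside the group, and at C6-C3, the remote one? And where does the step end?

We take the barrier now. Energies are given in electronic energy at ωB97M-V/def2-TZVP//B3LYP-D3(BJ)/def2-SVP in the gas phase and a barrier is counted from the separated molecules, unless something else is named. In the calculation, from the ethyl member to the methylsulfonyl member the barrier in electronic energy above the separated molecules at ωB97M-V/def2-TZVP//B3LYP-D3(BJ)/def2-SVP in the gas phase goes down by 1.7 kcal/mol, from 17.3 kcal/mol to 15.6 kcal/mol.

Now we look at each transition state in turn. In the ethyl member the reacting atoms form a ring of six atoms, exo, with the aldehyde carbonyl s-cis to the C1-C3 double bond. In the methylsulfonyl member they form a ring of six atoms, exo, with the aldehyde carbonyl again s-cis.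

For the bonds themselves, the charges are IAO charges and the bond orders are of Wiberg's kind, in the IAO basis, at B3LYP-D3(BJ)/def2-SVP. We begin with C8-C1, the bond beside the group, and hold it against C6-C3. Which of the two has come further in each member? At the transition state of the ethyl member, C8-C1 is less advanced than C6-C3. For the other member, C6-C3 is further along than C8-C1 at the transition state of the methylsulfonyl member. Along the path, the transition state is early in both members. Setting the two structures side by side, the two members are about the same in the share of its change in bond order that C6-C3 has made, the share of its change in bond order that C8-C1 has made, the charge on C6, the charge on C3 and the charge on C1, all at the transition state.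

C8 is the atom we have not yet read. For C8, next to the group we changed, the calculation has a charge of -0.27 e on C8 at the transition state of the ethyl member, and beside it a charge of -0.25 e on C8 at the transition state of the methylsulfonyl member.

Then the end of the step, where the products are `CC[C:5]1=[CH:2][CH2:6][CH2:3][C@:1](F)(C=O)[CH2:8]1` and `CS(=O)(=O)[C:5]1=[CH:2][CH2:6][CH2:3][C@@:1](F)(C=O)[CH2:8]1`. The group now stands on the new ring double bond, C2-C5. Comparing the two sides of each reaction, the calculation has the reaction energy in electronic energy between the separate, relaxed molecules of the two sides at ωB97M-V/def2-TZVP//B3LYP-D3(BJ)/def2-SVP in the gas phase for the ethyl member, -50.3 kcal/mol, is higher than that for the methylsulfonyl member, -52.6 kcal/mol.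

We close on the barriers once more, where the barrier in electronic energy above the separated molecules at B3LYP-D3(BJ)/def2-SVP in the gas phase for the ethyl member, 9.8 kcal/mol, is higher than that for the methylsulfonyl member, 8.3 kcal/mol.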